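I read this the way I read any scheme in a route plan, starting with what hangs on the atoms that react. In `CC(C)/[CH:3]=[S+:5]/[O-:9].CO/[CH:6]=[CH:7]\C>>CO[C@@H:6]1[O:9][S:5][C@H:3](C(C)C)[C@@H:7]1C`, an isopropyl group sits on C3, next to S5 and its O9, while a methoxy group sits on C6 and a methyl group sits on C7. Two bonds form, C3-C7 and O9-C6. C3-S5 drops to a single bond, and C7-C6 drops to a single bond. The product carries a five-membered ring made of C3, S5, O9, C6 and C7.

The step drawn here, read from left to right, is a 1,3-dipolar cycloaddition of a sulfine (a thiocarbonyl oxide) to an alkene. This sulfine has two forms, and this step starts from the one with the larger group on carbon across from the oxygen; its barrier and reaction energy count from that form alone.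

The saddle point and the minima on both sides were optimised at B3LYP-D3(BJ)/def2-SVP in gas phase, and every other level here is a single point on those structures. At the saddle point the reacting atoms form a ring of five atoms, and the shape is endo. What barrier do I write down for this pair, and how much of that number hangs on the level chosen? How large is the reaction energy at each level?

What follows is electronic energy at B3LYP-D3(BJ)/def2-SVP in the gas phase, with each barrier counted from the separated molecules, wherever nothing else is named. The calculation starts from a 2.7 kcal/mol barrier above the separated molecules, in electronic energy at B3LYP-D3(BJ)/def2-SVP in the gas phase. A single point on the same structures brings a 2.9 kcal/mol barrier above the separated molecules, in electronic energy at PBE0-D3(BJ)/def2-SVP//B3LYP-D3(BJ)/def2-SVP in the gas phase. The next one yields a 13.9 kcal/mol barrier above the separated molecules, in electronic energy at M06-2X/def2-TZVP//B3LYP-D3(BJ)/def2-SVP in the gas phase. Another single point delivers a 17.0 kcal/mol barrier above the separated molecules, in electronic energy at ωB97X-D/def2-TZVP//B3LYP-D3(BJ)/def2-SVP in the gas phase. The last in my list comes out as a 14.7 kcal/mol barrier above the separated molecules, in electronic energy at ωB97M-V/def2-TZVP//B3LYP-D3(BJ)/def2-SVP in the gas phase.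

Now the reaction energies, taken level by level in that same order. The opening entry is a reaction energy that comes to -49.0 kcal/mol between the separate, relaxed molecules of the two sides, in electronic energy at B3LYP-D3(BJ)/def2-SVP in the gas phase. Second in line stands a reaction energy that comes to -55.7 kcal/mol between the separate, relaxed molecules of the two sides, in electronic energy at PBE0-D3(BJ)/def2-SVP//B3LYP-D3(BJ)/def2-SVP in the gas phase. Third comes a reaction energy that comes to -39.8 kcal/mol between the separate, relaxed molecules of the two sides, in electronic energy at M06-2X/def2-TZVP//B3LYP-D3(BJ)/def2-SVP in the gas phase. Fourth comes a reaction energy that comes to -34.9 kcal/mol between the separate, relaxed molecules of the two sides, in electronic energy at ωB97X-D/def2-TZVP//B3LYP-D3(BJ)/def2-SVP in the gas phase. The list closes with a reaction energy that comes to -39.2 kcal/mol between the separate, relaxed molecules of the two sides, in electronic energy at ωB97M-V/def2-TZVP//B3LYP-D3(BJ)/def2-SVP in the gas phase.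

How far does each barrier stand from the one at the geometry's own level? Taking the levels in the same order again, from B3LYP-D3(BJ)/def2-SVP to PBE0-D3(BJ)/def2-SVP//B3LYP-D3(BJ)/def2-SVP the barrier, counted from the separated molecules, moves by 0.2 kcal/mol: the two values count as about the same; both barriers are in electronic energy in the gas phase. Next, from B3LYP-D3(BJ)/def2-SVP to M06-2X/def2-TZVP//B3LYP-D3(BJ)/def2-SVP the barrier, counted from the separated molecules, rises by 11.2 kcal/mol; both barriers are in electronic energy in the gas phase. Then, from B3LYP-D3(BJ)/def2-SVP to ωB97X-D/def2-TZVP//B3LYP-D3(BJ)/def2-SVP the barrier, counted from the separated molecules, rises by 14.3 kcal/mol; both barriers are in electronic energy in the gas phase. Finally, from B3LYP-D3(BJ)/def2-SVP to ωB97M-V/def2-TZVP//B3LYP-D3(BJ)/def2-SVP the barrier, counted from the separated molecules, rises by 12.0 kcal/mol; both barriers are in electronic energy in the gas phase.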